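In `C[C@@H](c1ccc(Br)cc1)[CH:7]=[O+:3][BH-:8](C)C>>C[C@@H](c1ccc(Br)cc1)[CH2:7][O:3][B:8](C)C` one bond has to be made, H8-C7, and one has to be broken, B8-H8. As drawn, from left to right, this step is a hydride shift from boron to carbon in the Lewis adduct of a borane and a carbonyl compound.

The reactant is one neutral molecule that carries two formal charges, a positive one on O3 and a negative one on B8. B8 has four bonds: to O3, to H8 and to two methyl groups. O3 is drawn with a double bond to C7 and a single bond to B8. B8, O3 and C7 thus form a chain with O3 in the middle, and H8 starts on one end of that chain and ends on the other. C7 carries a hydrogen of its own, which stays in place, and is joined to the one stereocentre of the molecule. That neighbouring carbon bears a hydrogen, a methyl group and a benzene ring with a bromine para to the point of attachment. The bonds at this stereocentre are absent from the bonds that change, and it is drawn with the same configuration on both sides. The benzene ring and its bromine stay as drawn.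

In the product the new H8-C7 bond leaves C7 with two hydrogens, O3 and the stereocentre as its neighbours. C7-O3 drops to a single bond. With B8-H8 lost, B8 bears two methyl groups and O3, three bonds in all. B8-O3 is drawn as a single bond on both sides. Both formal charges are gone.

On geometries from B3LYP-D3(BJ)/def2-SVP throughout: electronic energies in the gas phase, with barriers from the reactant at its lowest located minimum. Between B3LYP-D3(BJ)/def2-SVP and B3LYP-D3(BJ)/def2-TZVP this step's barrier moves by -0.5 kcal/mol: from 12.3 kcal/mol to 11.8 kcal/mol. Over 30 steps of the class, computed alike, that change has a median of -0.7 kcal/mol; its middle eight tenths run from -1.2 kcal/mol to -0.4 kcal/mol: this step lies inside that span. What to allow for on a next step of this class computed alike: 0.5 kcal/mol around the barrier at B3LYP-D3(BJ)/def2-SVP with the class's median added, as in eight of ten or more of these steps. On this step itself 12.3 kcal/mol with the median added gives 11.6 kcal/mol, 0.2 kcal/mol from the 11.8 kcal/mol at B3LYP-D3(BJ)/def2-TZVP: within that allowance.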